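`COc1ccccc1[C:8]#[N+:2][CH-:5][C:3](C)=[CH2:7]>>COc1ccccc1[C:8]1=[N:2][CH:5]=[C:3](C)[CH2:7]1`

`COC(=O)c1ccc([C:8]#[N+:2][CH-:5][C:3](C)=[CH2:7])cc1>>COC(=O)c1ccc([C:8]2=[N:2][CH:5]=[C:3](C)[CH2:7]2)cc1`

One class holds both reactions shown: taken from left to right as drawn, either one is a 1,5-electrocyclisation of a C-vinyl nitrile ylide.

The 2-methoxyphenyl member and the 4-(methoxycarbonyl)phenyl member share one reacting framework. On the left-hand side of each stands an open chain of five atoms, C8, N2, C5, C3 and C7, with a formal positive charge on N2 and a formal negative charge on C5. C8 is joined to N2 by a triple bond, C5 carries one hydrogen, C3 carries a methyl group, and C3-C7 is a double bond ending in a methylene group. The right-hand side of each is an uncharged molecule built on a five-membered ring. That ring holds one nitrogen and four carbons. The new bond is C8-C7, which joins the two ends of the chain and closes the ring. The triple bond C8-N2 is gone, and a double bond stands between these atoms on the right-hand side. C3-C7 drops to a single bond, and C5-C3 rises to a double bond. The formal charges on N2 and C5 are gone. The one group that is changed is the aryl group on C8, and on both sides it stands directly on an atom whose bonds change. In the 2-methoxyphenyl member, this group is a benzene ring with a methoxy group on the ring carbon next to the one bonded to C8. In the 4-(methoxycarbonyl)phenyl member, it is a benzene ring with a methoxycarbonyl group on the ring carbon opposite the one bonded to C8. Each of these two substituents sits further off, on no atom whose bonds change.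

The same structures, optimised at B3LYP-D3(BJ)/def2-SVP, are used for both kinds of energy, and the harmonic frequencies come from that level; both reaction energies are defined alike: the difference between the reactant and the product, each at its lowest located minimum, with the left-hand side subtracted; the four reaction energies are computed at B3LYP-D3(BJ)/def2-SVP for the gas phase; a difference of 1.0 kcal/mol or less is too close to call; above that, the lower reaction energy is the more negative or less positive one; each free energy is that of ideal gases at 1 atm and 298.15 K. For the reaction energy in electronic energy the calculation returns -41.4 kcal/mol for the 2-methoxyphenyl member and -43.3 kcal/mol for the 4-(methoxycarbonyl)phenyl member, so that the 4-(methoxycarbonyl)phenyl member lies 1.9 kcal/mol lower. The reaction energies in free energy are -38.2 kcal/mol (the 2-methoxyphenyl member) and -39.4 kcal/mol (the 4-(methoxycarbonyl)phenyl member): a difference of 1.2 kcal/mol, and the 4-(methoxycarbonyl)phenyl member lies lower. The difference, the 4-(methoxycarbonyl)phenyl member's reaction energy less the 2-methoxyphenyl member's, is itself a reaction energy: that of a formal exchange, the 4-(methoxycarbonyl)phenyl member's reaction run forwards and the 2-methoxyphenyl member's run backwards. The step from electronic energy to free energy changes the reaction energy of the 2-methoxyphenyl member by +3.2 kcal/mol and that of the 4-(methoxycarbonyl)phenyl member by +3.9 kcal/mol; that takes the difference from -1.9 kcal/mol to -1.2 kcal/mol: a change of 0.7 kcal/mol. In this class, where 121 pairs of 108 reactions are counted, this change of the kind of energy shifts a reaction energy by 3.9 kcal/mol and the difference within a pair by 0.7 kcal/mol, median sizes; in eight pairs out of ten the difference changes by at most 1.1 kcal/mol; of 82 pairs with a lower member in electronic energy, that member is still the lower in free energy in 79, the other one in none, and the call is too close in 3; this pair is one of the pairs counted for the class. In the case of one more pair from this class, the difference in free energy can be put equal to the one in electronic energy, a rule that is off by 1.1 kcal/mol or less eight times out of ten; the lower member stays the lower in 79 of 82 pairs that can be ranked; single reaction energies are shifted at least twice as much, 3.9 kcal/mol against 0.7 kcal/mol in the median; agreement between the two settings is counted; the accuracy of the harmonic treatment is a separate matter. Held against that rule, this pair's difference changes by 0.7 kcal/mol, within the rule's 1.1 kcal/mol; the ranking is the same both times: the 4-(methoxycarbonyl)phenyl member lies lower in electronic energy and in free energy.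

How often such an estimate holds was counted on some computed cases of the class; for further cases it may hold less often.

With the geometries unchanged, a better level, ωB97M-V/def2-TZVP, gives electronic reaction energies of -49.0 kcal/mol for the 2-methoxyphenyl member and -51.0 kcal/mol for the 4-(methoxycarbonyl)phenyl member.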